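`C[C:2](=[O:9])[C:3](c1ccncc1)=[C:8]=[O:6].CO[C:1]#[CH:7]`

Let us begin with what sits on the reacting atoms. In the first partner, C3 carries a pyridine ring and is bound to two carbons of interest: C2, which bears a methyl group and the carbonyl oxygen O9, and C8, the central carbon of the ketene, which bears O6. In the second partner, C1 carries a methoxy group, C7 carries a hydrogen, and a triple bond joins the two. On the board the whole change reads `C[C:2](=[O:9])[C:3](c1ccncc1)=[C:8]=[O:6].CO[C:1]#[CH:7]>>CO[c:1]1[o:9][c:2](C)[c:3](-c2ccncc2)[c:8](=[O:6])[cH:7]1`.

The step drawn here, read from left to right, is a [4+2] cycloaddition of an alpha-oxoketene with an alkyne to a 4H-pyran-4-one.

Two bonds form, O9-C1 and C8-C7. The drawn product holds a six-membered ring with O9, C2, C3, C8, C7 and C1 in it. In that drawing C2-C3 rises to a double bond, while C3-C8 and O9-C2 each drop to a single bond and C1-C7 drops from a triple to a double bond.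

What should happen? The forecaster reasoned that the ketene carbon C8 should be the natural site of attack. It reasoned that the methoxy group would make C7 the nucleophilic end of the alkyne. It expected C7 to reach toward C8 first, and it expected O9 to reach C1 only then. The forecaster pictured negative charge spread toward O9 and positive charge on C1 beside the methoxy oxygen. The forecaster argued that so electrophilic a carbon should keep the barrier down, and it reasoned that bending the stiff alkyne should still cost energy. The forecaster expected an early transition state. It expected a path in two stages, and it pictured the second bond snapping shut behind the saddle.

Now we turn to the calculation. Energies are given in electronic energy at B3LYP-D3(BJ)/def2-SVP in the gas phase, unless something else is named, and a barrier is counted from the complex of the two partners. Bond orders are Wiberg bond orders in the IAO basis.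

We put O9-C1 and C8-C7 on the board. 1% into the stretch of the path in which the bonds change, the electronic energy at B3LYP-D3(BJ)/def2-SVP in the gas phase stands at 11.1 kcal/mol above the complex of the two partners; O9-C1 is 2.70 Å long (bond order 0.01), C8-C7 is 2.45 Å long (0.11).

Where does the transition state lie? The transition state lies at 17% of the stretch of the path in which the bonds change.

The height of this saddle comes out as a barrier of 17.1 kcal/mol in electronic energy above the complex of the two partners at ωB97M-V/def2-TZVP//B3LYP-D3(BJ)/def2-SVP in the gas phase. On the path itself we have a barrier of 12.7 kcal/mol in electronic energy above the complex of the two partners at B3LYP-D3(BJ)/def2-SVP in the gas phase. The blind forecast of 12.0 kcal/mol for the barrier in electronic energy above the complex of the two partners at B3LYP-D3(BJ)/def2-SVP in the gas phase lies 0.7 kcal/mol under the calculated value and counts as a hit.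

Next, the progress of the forming bonds. The blind forecast that the transition state would be early holds: the two forming bonds have made 14% of their change in bond order at the transition state, on average: by that measure (under 40% early, over 60% late) it is early; where it lies on the way, in per cent of the stretch, is another measure.

Do O9-C1 and C8-C7 change together, or one after the other? The blind forecast that C8-C7 would change before O9-C1 along the path holds: along the path C8-C7 changes before O9-C1. C8-C7 reaches half of its change at 31% of the stretch of the path in which the bonds change, and O9-C1 reaches half of its change at 72% of that stretch.

And the shape of the path as a whole? The blind forecast that the path would run in two stages does not hold: the path runs in one stage.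

We come back to O9-C1 and C8-C7. 74% into the stretch of the path in which the bonds change, the electronic energy at B3LYP-D3(BJ)/def2-SVP in the gas phase stands at 15.0 kcal/mol below the complex of the two partners; O9-C1 is 1.88 Å long (bond order 0.58), C8-C7 is 1.52 Å long (0.97).

At 74% of that stretch the path is not yet at its end: the energy there lies 53.5 kcal/mol above the minimum at the product end of the path. The calculation gives a -68.5 kcal/mol reaction energy in electronic energy between the minima at the two ends of the path at B3LYP-D3(BJ)/def2-SVP in the gas phase.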